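`N#C[C:7]#[N+:2][N-:4]c1ccccc1.c1coc([CH:9]=[O:8])n1`

Start with what sits on the reacting atoms. The cyano group sits on C7, which is triple-bonded to N2, and N2 carries the formal plus charge. Its neighbour N4 carries the formal minus charge and the phenyl ring. In the other molecule the oxazole ring sits on C9, the aldehyde carbon, which also holds a hydrogen and is double-bonded to O8.

The step as drawn: `N#C[C:7]#[N+:2][N-:4]c1ccccc1.c1coc([CH:9]=[O:8])n1>>N#C[C:7]1=[N:2][N:4](c2ccccc2)[C@@H:9](c2ncco2)[O:8]1`.

The step drawn here, read from left to right, is a 1,3-dipolar cycloaddition of a nitrile imine to a carbonyl group.

Two bonds form, C7-O8 and N4-C9, and a ring closes through C7, N2, N4, C9 and O8. O8-C9 drops to a single bond, and C7-N2 goes from triple to double as drawn.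

How high is the saddle point on the way there? And what happens to that number when the kind of energy changes, or the place where the count starts?

The convention for these notes comes first: here the level is ωB97M-V/def2-TZVP//B3LYP-D3(BJ)/def2-SVP in the gas phase, energies are told in electronic energy and a barrier is measured from the separated molecules, save where something else is named. On that convention the step has a barrier of 3.1 kcal/mol above the separated molecules, in electronic energy at ωB97M-V/def2-TZVP//B3LYP-D3(BJ)/def2-SVP in the gas phase.

Now go through the kinds of energy, starting from that bare electronic value. Zero-point energy is the vibrational energy a molecule keeps even at absolute zero. With that term included, the step shows a barrier of 3.5 kcal/mol above the separated molecules, in electronic energy with zero-point energy at ωB97M-V/def2-TZVP//B3LYP-D3(BJ)/def2-SVP in the gas phase.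

Enthalpy is the next stop. Here the calculation has a barrier of 3.3 kcal/mol above the separated molecules, in enthalpy at ωB97M-V/def2-TZVP//B3LYP-D3(BJ)/def2-SVP in the gas phase.

Then comes free energy, in its plainest form. The step now shows a barrier of 16.0 kcal/mol above the separated molecules, in free energy (harmonic, 1 atm) at ωB97M-V/def2-TZVP//B3LYP-D3(BJ)/def2-SVP in the gas phase.

The low modes are the next switch. That treatment brings a barrier of 17.3 kcal/mol above the separated molecules, in free energy (low modes after Grimme, 1 atm) at ωB97M-V/def2-TZVP//B3LYP-D3(BJ)/def2-SVP in the gas phase.

The standard state is the final switch, tried on both treatments. The harmonic route ends at a barrier of 14.1 kcal/mol above the separated molecules, in free energy (harmonic, 1 M) at ωB97M-V/def2-TZVP//B3LYP-D3(BJ)/def2-SVP in the gas phase. The low-mode route ends at a barrier of 15.4 kcal/mol above the separated molecules, in free energy (low modes after Grimme, 1 M) at ωB97M-V/def2-TZVP//B3LYP-D3(BJ)/def2-SVP in the gas phase.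

Every number so far starts from the separated molecules. Where else can the count start? The two partners also form a complex, a minimum at the reactant end of the path. That zero gives a barrier of 11.3 kcal/mol above the complex of the two partners, in electronic energy at ωB97M-V/def2-TZVP//B3LYP-D3(BJ)/def2-SVP in the gas phase. The same zero carries a barrier of 12.2 kcal/mol above the complex of the two partners, in free energy (low modes after Grimme, 1 M) at ωB97M-V/def2-TZVP//B3LYP-D3(BJ)/def2-SVP in the gas phase.

How far apart do the two zeros lie? Counted from the complex of the two partners the barrier in electronic energy at B3LYP-D3(BJ)/def2-SVP in the gas phase is 9.6 kcal/mol higher than counted from the separated molecules. One caution: in a basis of this size each partner borrows the other's basis functions once the two are close, which lowers the complex and the transition state by a few kcal/mol against the separated molecules (basis-set superposition).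

Now, where the step leads. The path ends with a reaction energy that comes to -48.4 kcal/mol between the minima at the two ends of the path, in electronic energy at ωB97M-V/def2-TZVP//B3LYP-D3(BJ)/def2-SVP in the gas phase. The same path shows a reaction energy that comes to -36.7 kcal/mol between the minima at the two ends of the path, in electronic energy at B3LYP-D3(BJ)/def2-SVP in the gas phase.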